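Read the groups on the reacting atoms straight off the drawing: `O=[C:4]=[C:9](Cl)Cl.[CH:6]#[CH:7]>>O=[C:4]1[C:9](Cl)(Cl)[CH:7]=[CH:6]1`. As drawn, from left to right, this step is a [2+2] cycloaddition of a ketene with an alkyne to a cyclobutenone. What sits where? In `O=[C:4]=[C:9](Cl)Cl`, dichloroketene, C9 bears two chlorine atoms, and its neighbour C4 bears the oxygen through a double bond, with another double bond running from C4 to C9. In `[CH:6]#[CH:7]`, acetylene, C6 and C7 each carry one hydrogen and share a triple bond. Which bonds change, then? C9-C7 forms, joining the chlorine-bearing carbon to one alkyne carbon. C4-C6 forms, joining the carbon that bears the oxygen to the other alkyne carbon. C9-C4 drops to a single bond, and C6-C7 drops to a double bond. What ring closes? A four-membered one, with its ketone at C4, in `O=C1C=CC1(Cl)Cl`. Barriers are told in electronic energy, at B3LYP-D3(BJ)/def2-SVP; nothing was optimised in a solvent model: the gas-phase geometries are kept, and the energy in such a model is computed on them as they are; the zero of every barrier is the separated molecules. For this step a barrier of 15.6 kcal/mol in the gas phase stands beside one of 14.0 kcal/mol in a conductor-like polarizable continuum model of toluene, and the shift is -1.6 kcal/mol. Looking at all 102 counted steps of this class, the median shift of the barrier is -0.9 kcal/mol; eight of ten lie between -1.5 kcal/mol and -0.2 kcal/mol; this step is one of the counted; it lies below that span. Turning to a further step of this class, take 0.9 kcal/mol off its barrier in the gas phase to estimate the one in the conductor-like model of toluene; that estimate has a margin of 0.7 kcal/mol (so far does the span reach from its median); the margin is as wide as the shift scatters in the class and says nothing of a model's accuracy; the margin of this class is larger than half of its median shift (0.7 kcal/mol against 0.9 kcal/mol): in eight of ten counted steps the barrier shifts the same way, by -1.5 kcal/mol at one end and -0.2 kcal/mol at the other, so the class gives the direction and not the size. For the step at hand, 15.6 kcal/mol less 0.9 kcal/mol gives 14.7 kcal/mol, while the conductor-like model of toluene gives 14.0 kcal/mol; the two lie 0.7 kcal/mol apart, inside the margin; without the 0.9 kcal/mol of the rule the gap is 1.6 kcal/mol; the margin goes by the span's longer side, so a step past the end that lies nearer the median may still be inside it.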